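Notes to self on one step, forecast first. The forecaster could see the two structures, the bonds that change, the level, the medium and what was being asked. It could see no number from the calculation, so everything it offered had to come from the drawing. The step as drawn:

`CO/[CH:2]=[CH:9]/[CH:8]=[CH2:6].O=C1C=C(F)C(=O)[CH:3]=[CH:1]1>>CO[C@H:2]1[CH:9]=[CH:8][CH2:6][C@@H:1]2C(=O)C=C(F)C(=O)[C@H:3]12`

The step drawn here, read from left to right, is a Diels-Alder reaction.

Partner A is `[CH2:6]=[CH:8]/[CH:9]=[CH:2]/OC`, which bears C2, C6, C8 and C9, and partner B is `O=C1[CH:1]=[CH:3]C(=O)C(F)=C1`, which bears C1 and C3.

Reading the drawing before anything else: C6-C1 and C2-C3 form, and they close a new six-membered ring through C2, C9, C8, C6, C1 and C3. In that ring C8-C9 rises to a double bond. C9-C2, C6-C8 and C1-C3 each drop to a single bond. The methoxy group sits on C2, at one end of the four-carbon chain of partner A, and C6 is the methylene at the other end. In partner B, each of C1 and C3 has a carbonyl carbon as neighbour, and the fluorine sits on the other carbon-carbon double bond of that ring.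

Now the forecaster's route. The forecaster reasoned that the methoxy group on C2 would raise the energy of the occupied orbital of partner A, and that it would put the largest coefficient on C6. It judged that the carbonyl groups and the fluorine of partner B would make C1 and C3 strongly electron-poor. The forecaster inferred that the orbital gap should be small. It reasoned that a small gap should keep the barrier down.

For the geometry, the forecaster reasoned that C6 would be the most nucleophilic carbon of the diene and that C1 would be strongly electrophilic. It expected C6-C1 to be fairly short at the transition state. The forecaster thought that C2 would be partly stabilised as an incipient cation, and it expected C2-C3 to stay long. The forecaster concluded that the transition state should lie early, with one bond advanced and the other barely begun on an exothermic step.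

Now to the calculation: unless the sentence names something else, read every energy as electronic energy at ωB97M-V/def2-TZVP on geometries from B3LYP-D3(BJ)/def2-SVP in the gas phase and every barrier as measured from the separated molecules.

Start with the separate partners and their frontier orbitals. The gap from the HOMO of partner B to the LUMO of partner A at B3LYP-D3(BJ)/def2-SVP, 7.3 eV, is larger than the gap from the HOMO of partner A to the LUMO of partner B at B3LYP-D3(BJ)/def2-SVP, 1.9 eV.

Next, the height of the saddle point. On the geometries optimised at B3LYP-D3(BJ)/def2-SVP, the saddle point's and those of the minima on both sides, the barrier in electronic energy above the separated molecules in the gas phase comes to 6.6 kcal/mol at B3LYP-D3(BJ)/def2-SVP, 13.3 kcal/mol at M06-2X/def2-TZVP, 4.4 kcal/mol at PBE0-D3(BJ)/def2-SVP, 12.7 kcal/mol at ωB97X-D/6-311+G(d,p) and 14.1 kcal/mol at ωB97M-V/def2-TZVP. The blind forecast of 12.5 kcal/mol for the barrier in electronic energy above the separated molecules at ωB97M-V/def2-TZVP//B3LYP-D3(BJ)/def2-SVP in the gas phase came out 1.6 kcal/mol too low, which counts as a hit.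

Reaching that point means bending both molecules: the electronic distortion energy of partner A at B3LYP-D3(BJ)/def2-SVP in the gas phase, 21.3 kcal/mol, is larger than that of partner B, 11.6 kcal/mol. On the other side of the ledger stands an electronic interaction energy of -26.2 kcal/mol between the two distorted partners at the transition state at B3LYP-D3(BJ)/def2-SVP in the gas phase. For the whole step, the calculation has a reaction energy that comes to -39.5 kcal/mol between the separate, relaxed molecules of the two sides, in electronic energy at ωB97M-V/def2-TZVP//B3LYP-D3(BJ)/def2-SVP in the gas phase.

Now the geometry of the saddle point, which is the exo one, with the reacting atoms in a ring of six. The optimised structure has a C6-C1 distance of 2.06 Å at the transition state. The forecast of 2.05 Å for C6-C1 came out 0.01 Å too short, which counts as a hit. Turning to the other new bond, the saddle point has a C2-C3 distance of 2.48 Å. The forecast of 2.60 Å for C2-C3 came out 0.12 Å too long, which counts as a hit. Both bonds close in the product, with a C6-C1 distance of 1.53 Å at the product end of the path and a C2-C3 distance of 1.55 Å.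

On to bond orders: by bond order is meant the Wiberg bond order in the IAO basis, by charge the IAO charge, at B3LYP-D3(BJ)/def2-SVP. The two new bonds show a bond order of 0.47 for C6-C1 at the transition state and a bond order of 0.22 for C2-C3. In the chain of partner A, the computed values are a bond order of 1.43 for C8-C9, a bond order of 1.39 for C6-C8 and a bond order of 1.39 for C9-C2. In partner B, the saddle point has a bond order of 1.35 for C1-C3. As progress along the path, C6-C1 stands at 47% of its change in bond order, and C2-C3 stands at 24% of its change in bond order. The two forming bonds have made 36% of their change in bond order on average. The blind forecast that the transition state would be early holds: the saddle point is early.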